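Look at the drawn reaction with me: `[H]/[N:4]=[C:6](/N)[N:9](C)[C:3](C)(C)C>>C/[N:9]=[C:6](\N)[NH:4][C:3](C)(C)C`. What sits around the reacting atoms? C3 is the central carbon of a tert-butyl group, so it carries three methyl groups. In the reactant its remaining bond goes to N9, and N9 also bears a methyl group and is bonded to C6. C6 is the carbon in the middle: it holds an amino group, it is singly bonded to N9, and it is doubly bonded to N4. N4 carries one hydrogen.

Now set the product beside it. What has changed? The tert-butyl carbon C3 sits on N4. So C3-N9 breaks and C3-N4 forms. The double bond is drawn on the other side of C6 as well: N4-C6 drops to a single bond, and C6-N9 rises to a double bond. N4 keeps its hydrogen, N9 keeps its methyl group, and the amino group on C6 is the same in both pictures. Count the atoms involved: C3, N9, C6 and N4 make a ring of four atoms at the saddle point.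

That leaves you with questions. How long are the two carbon-nitrogen contacts of C3 at the saddle point? Which of the two has changed by the greater share? How is the double bond spread over the two sides of C6? And what does all this cost?

Take the distances to begin with. In the geometry of the calculation, C3-N4 at the transition state, 2.37 Å, is shorter than C3-N9, 2.43 Å.

Distances alone do not tell you how much bonding is there, so one word on terms: by bond order is meant the Wiberg bond order in the IAO basis, by charge the IAO charge, at B3LYP-D3(BJ)/def2-SVP on the data set's geometries. The calculation gives a bond order of 0.27 for C3-N9 at the transition state and a bond order of 0.33 for C3-N4. How do these compare with what each bond has to change by? On the shares: C3-N9 stands at 72% of its change in bond order, and C3-N4 stands at 34% of its change in bond order. Set side by side, at the transition state, C3-N9 is further along than C3-N4. And where does the saddle point stand between the two sides? By the calculation's average, on average the two forming and breaking bonds stand at 53% of their change in bond order at the transition state, and this is a central transition state.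

What about the two bonds at C6? The calculation gives a bond order of 1.40 for N4-C6 at the transition state and a bond order of 1.43 for C6-N9. And how is charge spread over the tert-butyl carbon and its two nitrogen neighbours? The calculation puts a charge of 0.27 e on C3, a charge of -0.58 e on N4 and a charge of -0.42 e on N9.

Now the energies, and a convention for them: what follows is electronic energy at B3LYP-D3/TZVP in the gas phase wherever nothing else is named, with each barrier counted from the reactant as the data set optimised it on its own. Bond orders and charges are ours, at B3LYP-D3(BJ)/def2-SVP on the geometries of the RGD1 data set; the energies are that set's own, at B3LYP-D3/TZVP; the set assigned the saddle point to this reaction with a trained classifier, and it reports no path followed from it at a DFT level. The data set lists this step in the opposite direction: the side told here as the reactant is the one that it lists as the product, and the barrier told here is counted from the data set's own energies of the saddle point and of that side. How high is the climb? The calculation gives a 62.9 kcal/mol barrier in electronic energy at B3LYP-D3/TZVP in the gas phase (above the reactant as the data set optimised it on its own). How do the two sides compare? The calculation gives a reaction energy of -6.1 kcal/mol in electronic energy at B3LYP-D3/TZVP in the gas phase (between the molecules of the two sides, each as the data set optimised it on its own). And the way back? For that the calculation gives a reverse barrier in electronic energy at B3LYP-D3/TZVP in the gas phase (above the product as the data set optimised it on its own) that comes to 69.1 kcal/mol.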